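How high is the barrier when one aromatic ring turns against its neighbour in each of these molecules? The answer begins with the drawings, and with the atoms that flank each axis. The step, each time, is a turn about the bond linking two aromatic rings, through the flat form. Every figure below is calculated. Both energies and geometries were obtained with OrbMol v2, which is a neural network potential.

Take `CO[C@](c1ccc(Cl)cc1)(c1ccc2cn[cH:5][c:4](-[c:1]3[c:7](F)ccc[c:8]3[F:2])[c:6]2c1)c1cncn1C`, molecule A. Its axis C1-C4 joins a phenyl ring to the nitrogen-bearing ring of an isoquinoline. The far side of the isoquinoline carries a carbon with a methoxy group, a chlorophenyl group and a methylimidazole ring. Around C1-C4 of molecule A, C8 bears a fluorine, C7 bears a fluorine, C6 belongs to a fused ring and C5 bears a hydrogen. In the flat form of molecule A C8 lines up with C5, and C7 with C6.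

Turn next to `O=S1(=O)CCc2c(-c3ccc(F)cc3)[n:10][n:16](-[c:11]3[cH:9]ccc[c:14]3F)[c:15]2[O:12]1`, molecule B. Here N16-C11 links a pyrazole nitrogen to a phenyl ring, and O12, part of a cyclic sulfonate, sits on C15. The pyrazole carbon beyond N10 carries a para-fluorophenyl group. Next to the axis of molecule B, N10 is bare, C15 belongs to a fused ring, C9 bears a hydrogen and C14 bears a fluorine. Going through the plane brings C15 of molecule B past C9 and N10 past C14.

Finally comes `CCO/N=C1\CC(C)(C)Nc2c[c:18]([F:24])[c:17](-[c:23]3[c:21]4[nH]ccc4cc[cH:22]3)[c:20](F)c21`, molecule C. The bond C17-C23 joins a benzene ring to the benzene ring of an indole whose ring nitrogen sits on C21. The first benzene ring is fused to a nitrogen ring that holds a pair of methyl groups on one carbon and an ethoxy imine on another. Around C17-C23 of molecule C, C18 bears a fluorine, C20 bears a fluorine, C21 belongs to a fused ring and C22 bears a hydrogen. In the flat form of molecule C C18 lines up with C22, and C20 with C21.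

During each turn, the atoms flanking the axis on one ring must slide past those on the other. How do the barriers rank? Barriers count from the starting form, in gas-phase electronic energy. The calculation gives a saddle point 5.0 kcal/mol above the start for molecule B. Each barrier comes from one starting conformer only. At the outset the twist about N16-C11 of molecule B is about 60°, at the top 1°, at the finish about 60°. Where C15 of molecule B passes C9, O12···H9 closes to 2.11 Å at the top. The end of molecule B lies at 0.7 kcal/mol against the start, which counts as level. The potential imitates ωB97M-V/def2-TZVPD.

Next stands a climb of 13.6 kcal/mol to the saddle point for molecule C. At the outset the angle between the two ring planes of molecule C is about 55°, at the top 1°, at the finish about 55°. At the top, where C18 of molecule C meets C22, F24···H22 is down to 1.88 Å. The end minus the start of molecule C is 0.3 kcal/mol, too little to call one the lower. Each molecule has one computed transition state here, and more may exist.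

Last comes a climb of 24.4 kcal/mol to the saddle point for molecule A. At the top the twist of one ring against the other of molecule A comes to 11°; it is about 65° at the outset and about 65° at the finish. Where C8 of molecule A passes C5, F2···H5 closes to 1.96 Å at the top. The end of molecule A lies at 0.3 kcal/mol against the start, which counts as level. The molecules differ in more than the groups beside the axis. Set side by side, the calculated climbs give a single order. Ranked by rising barrier: molecule B, molecule C, molecule A.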